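In the diene `[CH2:3]=[CH:6]/[CH:9]=[CH:1]/C(F)(F)F` a trifluoromethyl group sits on the terminal carbon C1, while the other terminus, C3, is a plain methylene end. In the second molecule, `[CH2:4]=[CH:2]C(N)=O`, the amide group sits on C2 and C4 is again a methylene end. The labelled reaction is `FC(F)(F)/[CH:1]=[CH:9]/[CH:6]=[CH2:3].NC(=O)[CH:2]=[CH2:4]>>NC(=O)[C@H:2]1[C@@H:1](C(F)(F)F)[CH:9]=[CH:6][CH2:3][CH2:4]1`. Two bonds form, C3-C4 and C1-C2, so a six-membered carbocycle closes in which the two substituted carbons are neighbours. C6-C9 rises to a double bond, whereas C3-C6, C9-C1 and C4-C2 each drop to a single bond. At the transition state the reacting atoms form a ring of six, with the diene s-cis and the approach endo.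

The forecaster reasoned that the amide group makes the alkene electron-poor, and that the trifluoromethyl group pulls electron density out of the diene as well. It reasoned that the two molecules are therefore mismatched, so that their frontier-orbital interaction should be weaker than for an unsubstituted diene. The forecaster argued that the two substituents meet on adjacent carbons, which should push the barrier up further. For the reaction energy the forecaster thought that the exchange of two pi bonds for two sigma bonds would release much energy. It expected the neighbouring substituents and the lost conjugation on both sides to take something away from that release.

For what comes next, energies are given in electronic energy at ωB97M-V/def2-TZVP//B3LYP-D3(BJ)/def2-SVP in the gas phase, unless something else is named, and a barrier is counted from the separated molecules. The saddle point then shows a barrier of 15.7 kcal/mol in electronic energy above the separated molecules at ωB97M-V/def2-TZVP//B3LYP-D3(BJ)/def2-SVP in the gas phase. On this quantity, the blind forecast of 23.0 kcal/mol for the barrier in electronic energy above the separated molecules at ωB97M-V/def2-TZVP//B3LYP-D3(BJ)/def2-SVP in the gas phase came out 7.3 kcal/mol too high. The ring closure itself comes out with a reaction energy of -45.7 kcal/mol in electronic energy between the separate, relaxed molecules of the two sides at ωB97M-V/def2-TZVP//B3LYP-D3(BJ)/def2-SVP in the gas phase. The blind forecast of -38.0 kcal/mol for the reaction energy in electronic energy between the separate, relaxed molecules of the two sides at ωB97M-V/def2-TZVP//B3LYP-D3(BJ)/def2-SVP in the gas phase came out 7.7 kcal/mol too high.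

The same saddle point carries other numbers once the kind of energy is changed. As the opening correction, going from electronic energy to electronic energy with zero-point energy at B3LYP-D3(BJ)/def2-SVP in the gas phase raises the barrier, counted from the separated molecules, by 2.4 kcal/mol. For the thermal step, going from electronic energy to enthalpy at B3LYP-D3(BJ)/def2-SVP in the gas phase raises the barrier, counted from the separated molecules, by 1.2 kcal/mol. The free energy is a different matter: the calculation finds a barrier of 32.6 kcal/mol in free energy (harmonic, 1 atm) above the separated molecules at ωB97M-V/def2-TZVP//B3LYP-D3(BJ)/def2-SVP in the gas phase. With the low modes treated differently, the result is a barrier of 32.8 kcal/mol in free energy (low modes after Grimme, 1 atm) above the separated molecules at ωB97M-V/def2-TZVP//B3LYP-D3(BJ)/def2-SVP in the gas phase. The standard state of a free energy for dissolved species is a fixed concentration of one mole per litre in place of a fixed gas pressure. Referred to that state, the harmonic value is a barrier of 30.7 kcal/mol in free energy (harmonic, 1 M) above the separated molecules at ωB97M-V/def2-TZVP//B3LYP-D3(BJ)/def2-SVP in the gas phase.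

There remains the starting point of the count. The two molecules form a complex on the way to the saddle point, and from there the climb amounts to a barrier of 19.8 kcal/mol in electronic energy above the complex of the two partners at ωB97M-V/def2-TZVP//B3LYP-D3(BJ)/def2-SVP in the gas phase. In free energy the same zero gives a barrier of 25.0 kcal/mol in free energy (harmonic, 1 atm) above the complex of the two partners at ωB97M-V/def2-TZVP//B3LYP-D3(BJ)/def2-SVP in the gas phase. At the level of the geometry, counted from the complex of the two partners the barrier in electronic energy at B3LYP-D3(BJ)/def2-SVP in the gas phase is 6.5 kcal/mol higher than counted from the separated molecules. The depth of the complex is no sharp number here: in a double-zeta basis close partners borrow each other's basis functions, and that lowers both the complex and the transition state by a few kcal/mol against the separated molecules.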